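Student: How high is the barrier when `[CH:3]#[C:13][C@@H:1](OC=C)[O:5][c:6]1[cH:11][cH:4][cH:2][cH:9][cH:10]1` rearranges to `C=COC=C=C[C@@H]1C=CC=CC1=O`, and what does the transition state look like?

Tutor: Let me begin with what a forecaster thought on seeing only the two structures. The forecaster pictured a sigmatropic shift over six atoms, in which the ether oxygen would let go of the propargylic carbon while the ortho carbon of the ring would bond to the terminal alkyne carbon. The forecaster reasoned that the second oxygen on the propargylic carbon could feed its lone pair into the loosening carbon-oxygen bond. It reasoned that the breaking would therefore run ahead of the making, and that the barrier should come out under the usual value for this type of shift. The forecaster argued that the ring carbon and the alkyne end, which would have to bend, should both resist bonding, so the forming carbon-carbon contact was expected to stay long. The forecaster judged that the dienone should not lie strongly below the ether, so the saddle was not expected to come very early. Breaking advanced and making delayed should, in the forecaster's view, net out to a midway transition state.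

Now read the drawn structures. O5 links C1 to the ring carbon C6. C1 also carries the vinyloxy group and the alkyne carbon C13, which ends in C3. In the product O5-C1 breaks and C11-C3 forms. C6-O5 rises to a double bond, and C1, C13 and C3 make up an allene. The atoms C1, C13, C3, C11, C6 and O5 form the ring of six at the saddle point.

Geometry comes next. The optimised saddle point, marked by a single imaginary frequency of 376i cm-1, has a C11-C3 distance of 2.15 Å at the transition state. The forecast of 2.30 Å for C11-C3 was 0.15 Å too long, which counts as a hit. For the carbon-oxygen bond, the starting structure shows an O5-C1 distance of 1.41 Å at the reactant end of the path, and the saddle point shows an O5-C1 distance of 2.10 Å at the transition state. On this length, the forecast of 2.10 Å for O5-C1 was exactly right, which counts as a hit.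

How far have the two bonds come? A word on definitions: the bond orders are of Wiberg's kind, in the IAO basis and the charges are IAO charges, at B3LYP-D3(BJ)/def2-SVP. The saddle point carries a C11-C3 bond order of 0.36 at the transition state and an O5-C1 bond order of 0.27. In terms of progress, C11-C3 has covered 38% of the way to its product bond order, whereas O5-C1 has covered 72% of the way to its product bond order. Over the pair, the two forming and breaking bonds have made 55% of their change in bond order on average. As to where the saddle lies, the blind forecast that the transition state would be central holds: this is a central transition state.

Last, the energies, with the convention stated once: unless something else is named, an energy here is an enthalpy at M06-2X/def2-TZVP on geometries from B3LYP-D3(BJ)/def2-SVP in the gas phase, and a barrier is counted from the minimum at the reactant end of the path. The dienone end of the path corresponds to a reaction energy of 14.4 kcal/mol in enthalpy between the minima at the two ends of the path at M06-2X/def2-TZVP//B3LYP-D3(BJ)/def2-SVP in the gas phase. The climb from the ether comes out as a 40.6 kcal/mol barrier in enthalpy above the minimum at the reactant end of the path at M06-2X/def2-TZVP//B3LYP-D3(BJ)/def2-SVP in the gas phase. The blind forecast of 28.0 kcal/mol for the barrier in enthalpy above the minimum at the reactant end of the path at M06-2X/def2-TZVP//B3LYP-D3(BJ)/def2-SVP in the gas phase was 12.6 kcal/mol too low.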